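Good morning, everyone. We begin at the reactant end of the path, with the two molecules as they are drawn, and here is the whole reaction for you to read: `COC(=O)[C:4]#[N+:6][S-:2].CO/[CH:5]=[CH:8]/C=O>>COC(=O)[C:4]1=[N:6][S:2][C@H:5](OC)[C@H:8]1C=O`. As drawn, from left to right, this step is a 1,3-dipolar cycloaddition of a nitrile sulfide to an alkene.

Take the left molecule on its own, `COC(=O)[C:4]#[N+:6][S-:2]`. You can see a chain of three atoms: C4 carries the ester group and is triple-bonded to N6, N6 bears a formal positive charge, and S2 at the other end bears a formal negative charge. Now the right molecule, `CO/[CH:5]=[CH:8]/C=O`. Its double bond joins C5, which carries the methoxy group, to C8, which carries the aldehyde group.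

Read across to the other side. The product `COC(=O)[C:4]1=[N:6][S:2][C@H:5](OC)[C@H:8]1C=O` holds a five-membered ring. Go round it and you meet C4, N6, S2, C5 and C8. What has to happen, then? Two bonds form, C4-C8 and S2-C5. C8-C5 drops to a single bond. C4-N6, triple on the left, is drawn double on the right. N6 stays joined to S2. All of this you can read straight off the drawing. The course of the path you cannot, so we ask about it as we walk.

Now for the path itself, and for the terms we will use on it. The bond orders are of Wiberg's kind, in the IAO basis. Where does the transition state lie? The transition state comes at 31% of the stretch of the path in which the bonds change. How does it stand when you judge it by the bonds? Judged by how far the bond changes have come, the transition state is early. And how many stages does the path have? The path has a single stage.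

Time for energies. What follows is electronic energy at B3LYP-D3(BJ)/def2-SVP in the gas phase wherever nothing else is named, with each barrier counted from the complex of the two partners. How high is the pass? In the calculation it amounts to a 10.0 kcal/mol barrier in electronic energy above the complex of the two partners at B3LYP-D3(BJ)/def2-SVP in the gas phase. Beside it stands a 13.1 kcal/mol barrier in electronic energy above the complex of the two partners at ωB97M-V/def2-TZVP//B3LYP-D3(BJ)/def2-SVP in the gas phase.

Look now at C4-C8 and S2-C5, the two bonds in question: at 50% of the stretch of the path in which the bonds change the electronic energy at B3LYP-D3(BJ)/def2-SVP in the gas phase is 5.2 kcal/mol above the complex of the two partners, with C4-C8 at 1.90 Å (bond order 0.61), S2-C5 at 2.74 Å (0.40). And where does each of these two bonds pass the midpoint of its change? C4-C8 reaches half of its change at 43% of the stretch of the path in which the bonds change, and S2-C5 reaches half of its change at 54% of that stretch.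

Stay with the same two labels, C4-C8 and S2-C5, and read them once again: at 97% of the stretch of the path in which the bonds change the electronic energy at B3LYP-D3(BJ)/def2-SVP in the gas phase is 24.5 kcal/mol below the complex of the two partners, with C4-C8 at 1.54 Å (bond order 0.94), S2-C5 at 2.08 Å (0.81). Note this, though: at 97% of that stretch the path is not yet at its end: the energy there lies 4.8 kcal/mol above the minimum at the product end of the path. The calculation gives a reaction energy of -29.3 kcal/mol in electronic energy between the minima at the two ends of the path at B3LYP-D3(BJ)/def2-SVP in the gas phase. B3LYP-D3(BJ)/def2-SVP puts this step's reaction energy too high: on the same geometries ωB97M-V/def2-TZVP gives -41.6 kcal/mol.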